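`CC(C)(C)[C:1]#[N+:5][CH2-:9].C[C:6]#[CH:7]`

Bonds to make: C1-C6 and C9-C7, two new bonds, and nothing is drawn as breaking. C6-C7 and C1-N5 are each drawn triple on the left and double on the right. The whole step as drawn, labels on: `CC(C)(C)[C:1]#[N+:5][CH2-:9].C[C:6]#[CH:7]>>CC(C)(C)[C:1]1=[N:5][CH2:9][CH:7]=[C:6]1C`. The step drawn here, read from left to right, is a 1,3-dipolar cycloaddition of a nitrile ylide to an alkyne.

Reading the left side. One partner is `CC(C)(C)[C:1]#[N+:5][CH2-:9]`: C1 carries the tert-butyl group and is triple-bonded to N5, which holds the positive formal charge; N5 is bonded to C9, a methylene end with the negative formal charge. The other partner is `C[C:6]#[CH:7]`: C6 carries the methyl group, C7 the terminal hydrogen. So the new bonds link the two ends of the chain C1, N5, C9 to the two carbons of the triple bond, with C9 going to C7 and C1 going to C6.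

Now the right side. The product `C[C:6]1=[CH:7][CH2:9][N:5]=[C:1]1C(C)(C)C` holds a five-membered ring. Going round it: C1, N5, C9, C7, C6, with the tert-butyl group on C1 and the methyl group on C6, neighbouring ring atoms. C9 keeps its two hydrogens and C7 its one. No bond to either alkyl group changes as drawn. Both formal charges are gone on this side: N5 and C9 are neutral as drawn.

The drawings stop there; the height of the climb and the place of its top have to come from the calculation. For these notes, what follows is electronic energy at B3LYP-D3(BJ)/def2-SVP in the gas phase, with each barrier counted from the complex of the two partners, wherever nothing else is named. By bond order is meant the Wiberg bond order in the IAO basis, by charge the IAO charge. Along the path the bonds change in one stage.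

Where does the transition state lie? The transition state lies at 27% of the stretch of the path in which the bonds change. The atoms to watch at that spot are C1, C6, C9 and C7. At 27% of the stretch of the path in which the bonds change, the electronic energy at B3LYP-D3(BJ)/def2-SVP in the gas phase is 12.6 kcal/mol above the complex of the two partners, with C1-C6 at 2.51 Å (bond order 0.20), C9-C7 at 2.42 Å (0.23).

How high is the climb? The calculation finds a 12.6 kcal/mol barrier at B3LYP-D3(BJ)/def2-SVP in the gas phase, in electronic energy, above the complex of the two partners. Beside that stands a 14.0 kcal/mol barrier at ωB97M-V/def2-TZVP//B3LYP-D3(BJ)/def2-SVP in the gas phase, in electronic energy, above the complex of the two partners.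

How far have the two forming bonds come at the transition state? The two forming bonds have made 20% of their change in bond order at the transition state, on average: by that measure (under 40% early, over 60% late) it is early; where it lies on the way, in per cent of the stretch, is another measure.

Now C1-C6 and C9-C7 again, past the transition state. At 97% of the stretch of the path in which the bonds change, the electronic energy at B3LYP-D3(BJ)/def2-SVP in the gas phase is 66.0 kcal/mol below the complex of the two partners, with C1-C6 at 1.72 Å (bond order 0.95), C9-C7 at 1.53 Å (1.01). The path goes on beyond the point at 97% of that stretch: the energy there is still 18.3 kcal/mol above the minimum at the product end of the path. The step as a whole has a reaction energy of -84.3 kcal/mol at B3LYP-D3(BJ)/def2-SVP in the gas phase, in electronic energy, between the minima at the two ends of the path.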